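A: Here are the bonds to make and break in `Clc1c(c(ccc1C#N)NS(N1CC[C@@H](O)[CH:9]1)(=O)=O)C.[CH2:2]=[CH:4]C#N>>Cc1c(ccc(C#N)c1Cl)NS(=O)(N1[C@@H:9]([CH2:2][CH:4]C#N)[C@@H](CC1)O)=O`: C9-C2 forms, no bond breaks, and C2-C4 turns into a single bond.

B: What sits on those atoms?

A: The substrate holds a five-membered ring with one nitrogen. C9 is a ring carbon and the radical centre, bonded to the ring nitrogen, which carries the sulfonyl group, and to the ring carbon that bears the hydroxyl group. C2 is the methylene end of the acrylonitrile, and C4 carries the cyano group.

B: And in the product?

A: C9 is bonded to C2, and the radical centre is C4, beside the cyano group.

B: Give the step its name.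

A: The drawing shows an attack of a carbon radical on an alkene that bears an acceptor group.

B: Then the open questions. How far apart are C9 and C2 in the transition state, and how long is C2-C4 there?

A: The computed saddle point shows C9-C2 measuring 2.28 Å at the saddle point, with C2-C4 of length 1.36 Å at the saddle.

B: And the same bonds on either side of it?

A: The reactant has a C2-C4 length of 1.33 Å at the path's reactant end. The product has C9-C2 measuring 1.54 Å at the path's product end, with C2-C4 measuring 1.49 Å at the product end of the path.

B: How high is the step?

A: For the numbers here, gas-phase free energy (298 K and 1 atm, low modes after Grimme) is meant, measured from the partners' complex. The neural network potential OrbMol v2 yielded both geometries and energies. The computation returns a barrier of 9.1 kcal/mol. The barrier is counted from one conformer and arrangement of the partners, and a lower one may exist.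

B: And where does the step finish?

A: The step comes out with a reaction energy that comes to -16.5 kcal/mol from start to end of the path. The potential aims to copy ωB97M-V in def2-TZVPD.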